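In the drawn reaction `C/[N+:4]([O-:2])=[CH:9]/c1ccc(F)cc1.CS[C:7]#[C:6]C>>CS[C:7]1=[C:6](C)[O:2][N:4](C)[C@@H:9]1c1ccc(F)cc1`, the nitrone carbon C9 carries a hydrogen and a fluorophenyl ring, N4 carries a methyl group and O2, the alkyne carbon C7 carries a methylthio group, and C6 carries a methyl group. The step drawn here, read from left to right, is a 1,3-dipolar cycloaddition of a nitrone to an alkyne. Two bonds form, C9-C7 and O2-C6. C9-N4 drops to a single bond, and C7-C6 drops from a triple to a double bond. The product holds a five-membered ring of O2, N4, C9, C7 and C6.

The forecaster reasoned that two pi bonds would be traded for two sigma bonds, and that this exchange should be strongly downhill. It reasoned that the conjugated ring double bond in the product should add to that gain. Substituents on both ends of the alkyne would add cost at the transition state. The forecaster thought that the linear alkyne must bend on the way to the ring. The aryl group on C9 should also rotate out of conjugation as C9 pyramidalizes, adding a little further cost.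

Here the level is ωB97M-V/def2-TZVP//B3LYP-D3(BJ)/def2-SVP in the gas phase, energies are told in electronic energy and a barrier is measured from the separated molecules, save where something else is named. The calculation gives a barrier of 12.8 kcal/mol at ωB97M-V/def2-TZVP//B3LYP-D3(BJ)/def2-SVP in the gas phase, in electronic energy, above the separated molecules. On the height of the climb, the blind forecast of 18.0 kcal/mol for the barrier in electronic energy above the separated molecules at ωB97M-V/def2-TZVP//B3LYP-D3(BJ)/def2-SVP in the gas phase came out 5.2 kcal/mol too high.

This figure is only the first of several for the same saddle point. Zero-point energy is the vibrational energy that a molecule keeps even in its lowest vibrational state. Next comes a barrier of 13.6 kcal/mol at ωB97M-V/def2-TZVP//B3LYP-D3(BJ)/def2-SVP in the gas phase, in electronic energy with zero-point energy, above the separated molecules. Enthalpy yields a barrier of 13.2 kcal/mol at ωB97M-V/def2-TZVP//B3LYP-D3(BJ)/def2-SVP in the gas phase, in enthalpy, above the separated molecules. The step to free energy brings a barrier of 27.2 kcal/mol at ωB97M-V/def2-TZVP//B3LYP-D3(BJ)/def2-SVP in the gas phase, in free energy (harmonic, 1 atm), above the separated molecules. The low modes enter in a barrier of 27.8 kcal/mol at ωB97M-V/def2-TZVP//B3LYP-D3(BJ)/def2-SVP in the gas phase, in free energy (low modes after Grimme, 1 atm), above the separated molecules. A change of standard state gives a barrier of 25.3 kcal/mol at ωB97M-V/def2-TZVP//B3LYP-D3(BJ)/def2-SVP in the gas phase, in free energy (harmonic, 1 M), above the separated molecules. Applied to the low-mode treatment, the same change gives a barrier of 25.9 kcal/mol at ωB97M-V/def2-TZVP//B3LYP-D3(BJ)/def2-SVP in the gas phase, in free energy (low modes after Grimme, 1 M), above the separated molecules.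

Every barrier so far counts from the separated molecules. The two partners also form a complex at the reactant end of the path, and that minimum is a starting point of its own. The alternative count gives a barrier of 20.1 kcal/mol at ωB97M-V/def2-TZVP//B3LYP-D3(BJ)/def2-SVP in the gas phase, in electronic energy, above the complex of the two partners. In free energy, this zero gives a barrier of 24.0 kcal/mol at ωB97M-V/def2-TZVP//B3LYP-D3(BJ)/def2-SVP in the gas phase, in free energy (harmonic, 1 M), above the complex of the two partners. Counted from the complex of the two partners the barrier in electronic energy at B3LYP-D3(BJ)/def2-SVP in the gas phase is 9.4 kcal/mol higher than counted from the separated molecules. One caution: in a basis of this size each partner borrows the other's basis functions once the two are close, which lowers the complex and the transition state by a few kcal/mol against the separated molecules (basis-set superposition).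

What remains is where the step leads. The path ends with a reaction energy of -43.0 kcal/mol at ωB97M-V/def2-TZVP//B3LYP-D3(BJ)/def2-SVP in the gas phase, in electronic energy, between the minima at the two ends of the path. The separated species show a reaction energy of -50.3 kcal/mol at ωB97M-V/def2-TZVP//B3LYP-D3(BJ)/def2-SVP in the gas phase, in electronic energy, between the separate, relaxed molecules of the two sides. The blind forecast of -36.0 kcal/mol for the reaction energy in electronic energy between the separate, relaxed molecules of the two sides at ωB97M-V/def2-TZVP//B3LYP-D3(BJ)/def2-SVP in the gas phase came out 14.3 kcal/mol too high.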